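`O=[S@:5]1[O:6][CH2:9][CH:4]=[CH:7][C@H:3]1c1ccncc1`

A pyridyl ring sits on C3, a ring carbon bonded to S5 and to C7. S5 carries an exocyclic oxygen and is bonded to O6. O6 is bonded to the methylene carbon C9, and C9 to C4, which shares the one double bond of the six-membered ring with C7.

What happens to this ring? Drawn out, the step is `O=[S@:5]1[O:6][CH2:9][CH:4]=[CH:7][C@H:3]1c1ccncc1>>O=[S:5]=[O:6].c1cc(/[CH:3]=[CH:7]/[CH:4]=[CH2:9])ccn1`. As drawn, from left to right, this step is a retro-hetero-Diels-Alder loss of sulfur dioxide from a sultine to a diene.

Which bonds change? C3-S5 breaks, C9-O6 breaks, C3-C7 rises to a double bond, C4-C9 rises to a double bond, C7-C4 drops to a single bond, and O6-S5 gains double-bond character. The reacting atoms form a ring of six atoms in the endo transition state.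

What should the step cost? From the structures one would expect a concerted opening of the ring. The forecaster reasoned that the pyridyl ring on C3 would weaken C3-S5 and that conjugation in the product diene would pull the barrier down. It also expected the extrusion to be uphill in electronic energy, since two strong sigma bonds would be traded for a carbon-carbon pi bond, a sulfur-oxygen pi bond and a gain in conjugation.

How high is the barrier? The level is ωB97M-V/def2-TZVP//B3LYP-D3(BJ)/def2-SVP in the gas phase and the energies are given in electronic energy, unless something else is named; a barrier is counted from the reactant at its lowest located minimum. The calculation arrives at a barrier in electronic energy above the reactant at its lowest located minimum at ωB97M-V/def2-TZVP//B3LYP-D3(BJ)/def2-SVP in the gas phase that comes to 23.6 kcal/mol. The blind forecast of 21.0 kcal/mol for the barrier in electronic energy above the reactant at its lowest located minimum at ωB97M-V/def2-TZVP//B3LYP-D3(BJ)/def2-SVP in the gas phase lies 2.6 kcal/mol under the calculated value.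

Does the kind of energy move that figure? The next term brings a barrier in electronic energy with zero-point energy above the reactant at its lowest located minimum at ωB97M-V/def2-TZVP//B3LYP-D3(BJ)/def2-SVP in the gas phase that comes to 21.9 kcal/mol. The enthalpy of activation is the difference in enthalpy between the saddle point and the reactant, which puts zero-point and thermal energy on top of the electronic energy. For this quantity the calculation has a barrier in enthalpy above the reactant at its lowest located minimum at ωB97M-V/def2-TZVP//B3LYP-D3(BJ)/def2-SVP in the gas phase that comes to 22.1 kcal/mol. The next kind yields a barrier in free energy (harmonic, 1 atm) above the reactant at its lowest located minimum at ωB97M-V/def2-TZVP//B3LYP-D3(BJ)/def2-SVP in the gas phase that comes to 21.5 kcal/mol. A treatment of the low modes gives a barrier in free energy (low modes after Grimme, 1 atm) above the reactant at its lowest located minimum at ωB97M-V/def2-TZVP//B3LYP-D3(BJ)/def2-SVP in the gas phase that comes to 21.5 kcal/mol. A change of standard state shows a barrier in free energy (harmonic, 1 M) above the reactant at its lowest located minimum at ωB97M-V/def2-TZVP//B3LYP-D3(BJ)/def2-SVP in the gas phase that comes to 21.5 kcal/mol. Both changes at once give a barrier in free energy (low modes after Grimme, 1 M) above the reactant at its lowest located minimum at ωB97M-V/def2-TZVP//B3LYP-D3(BJ)/def2-SVP in the gas phase that comes to 21.5 kcal/mol.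

What do other levels give on the same structures? Keeping the structures of the saddle point and of the minima on both sides as B3LYP-D3(BJ)/def2-SVP gave them, the barrier in electronic energy above the reactant at its lowest located minimum in the gas phase is 18.2 kcal/mol at B3LYP-D3(BJ)/def2-SVP, 13.6 kcal/mol at B3LYP-D3(BJ)/def2-TZVP, 23.7 kcal/mol at PBE0-D3(BJ)/def2-SVP, 26.4 kcal/mol at ωB97X-D/def2-SVP and 23.6 kcal/mol at ωB97M-V/def2-TZVP. Step by step, going from B3LYP-D3(BJ)/def2-SVP to B3LYP-D3(BJ)/def2-TZVP//B3LYP-D3(BJ)/def2-SVP, in electronic energy in the gas phase, lowers the barrier, counted from the reactant at its lowest located minimum, by 4.6 kcal/mol. In the same way, going from B3LYP-D3(BJ)/def2-SVP to PBE0-D3(BJ)/def2-SVP//B3LYP-D3(BJ)/def2-SVP, in electronic energy in the gas phase, raises the barrier, counted from the reactant at its lowest located minimum, by 5.5 kcal/mol. The last comparison is this one: going from B3LYP-D3(BJ)/def2-SVP to ωB97X-D/def2-SVP//B3LYP-D3(BJ)/def2-SVP, in electronic energy in the gas phase, raises the barrier, counted from the reactant at its lowest located minimum, by 8.2 kcal/mol.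

And a surrounding medium? Going from the gas phase to a conductor-like polarizable continuum model of acetonitrile at B3LYP-D3(BJ)/def2-SVP, in electronic energy, moves the barrier, counted from the reactant at its lowest located minimum, by 1.0 kcal/mol, which counts as about the same, and going from the gas phase to the SMD (solvation model based on density) continuum model of acetonitrile at B3LYP-D3(BJ)/def2-SVP, in electronic energy, moves the barrier, counted from the reactant at its lowest located minimum, by 1.0 kcal/mol, which counts as about the same. Going from the gas phase to a conductor-like polarizable continuum model of toluene at B3LYP-D3(BJ)/def2-SVP, in electronic energy, moves the barrier, counted from the reactant at its lowest located minimum, by 0.5 kcal/mol, which counts as about the same, and going from the gas phase to the SMD (solvation model based on density) continuum model of toluene at B3LYP-D3(BJ)/def2-SVP, in electronic energy, moves the barrier, counted from the reactant at its lowest located minimum, by 0.5 kcal/mol, which counts as about the same.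

Where does the step lead? The path has a reaction energy in electronic energy between the minima at the two ends of the path at ωB97M-V/def2-TZVP//B3LYP-D3(BJ)/def2-SVP in the gas phase that comes to 3.7 kcal/mol. It also shows a reaction energy in electronic energy between the minima at the two ends of the path at B3LYP-D3(BJ)/def2-SVP in the gas phase that comes to 6.0 kcal/mol. The separated molecules have a reaction energy in electronic energy between the separate, relaxed molecules of the two sides at ωB97M-V/def2-TZVP//B3LYP-D3(BJ)/def2-SVP in the gas phase that comes to 5.9 kcal/mol. The blind forecast of 5.0 kcal/mol for the reaction energy in electronic energy between the separate, relaxed molecules of the two sides at ωB97M-V/def2-TZVP//B3LYP-D3(BJ)/def2-SVP in the gas phase lies 0.9 kcal/mol under the calculated value and counts as a hit.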